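Which bonds change in `[H]/N=[CH:9]/[O:1][CH2:5][O:7]CC>>[O:1]=[CH2:5].[H]/N=[CH:9]/[O:7]CC`, and what barrier does this step carry?

The bonds to make and break are these: C9-O7 forms, C9-O1 breaks, C5-O7 breaks, and C5-O1 rises to a double bond. The class of this step gathers steps that start from one molecule, drawn from two public data sets and recomputed at one level, in each of which, as here, a carbon-oxygen bond forms, two carbon-oxygen bonds break and a carbon-oxygen single bond becomes a double bond. The class takes in which changing bonds share an atom and leaves out all else in a structure; in size the members go up to 10 non-hydrogen atoms.

Take the reactant, `[H]/N=[CH:9]/[O:1][CH2:5][O:7]CC`, as one open chain with no ring and no formal charge. At one end stands a nitrogen that bears one hydrogen and is double-bonded to C9. C9 bears a hydrogen of its own and is bound to O1. O1 is bound to C5, a methylene carbon with two hydrogens, and C5 is bound to O7. O7 bears the ethyl group at the other end of the chain. C5 stands between two oxygens, and O1 and C5 stand between C9 and O7 in the chain. At the saddle point, the reacting atoms C9, O1, C5 and O7 form a ring of four atoms. The right side of the reaction holds two molecules. One is formaldehyde, `[CH2:5]=[O:1]`, in which O1 is bound to C5 alone. The other is `[H]/N=[CH:9]/[O:7]CC`, where C9 now bears O7 and its ethyl group in the place of O1.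

Measured from the minimum at the reactant end of the path, the two barriers share one level, B3LYP-D3(BJ)/def2-SVP, which also gave geometries and harmonic frequencies; the gas counts as ideal, 1 atm, 298.15 K; in this class one molecule passes through the saddle point. The Gibbs free energy of activation is the electronic barrier plus the changes in zero-point energy and thermal enthalpy, plus the entropy term, which is minus the temperature times the change in entropy. A correction of -1.1 kcal/mol leads from this step's barrier of 61.2 kcal/mol in electronic energy to 60.1 kcal/mol in free energy. 110 steps of the class are counted: their median correction is -2.1 kcal/mol, and four of five run from -3.4 kcal/mol to -0.9 kcal/mol; this step's correction lies inside that range. The rule to carry over: electronic barrier less 2.1 kcal/mol gives the barrier in free energy, within 1.3 kcal/mol for at least four in five counted steps. Tried on this step: 61.2 kcal/mol with 2.1 kcal/mol taken off comes to 59.1 kcal/mol; the calculation gives 60.1 kcal/mol: 1.0 kcal/mol off, inside the margin.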